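Question: how high is the barrier, how long are the two forming bonds at the saddle point, and where on the path does the saddle point lie, when `CC[C:9]1=[CH:1][CH:4]=[CH:8]C1` and `C[N:6]=[O:3]` combine to give `CC[C@]12C=C[C@H](C1)N(C)O2`?

The forecaster could see the drawn structures, the list of bonds that change, the level and the medium; it could see no energy, no length and no bond order from the calculation. What the drawings show is this. Partner A is `CC[C:9]1=[CH:1][CH:4]=[CH:8]C1`, which bears C1, C4, C8 and C9, and partner B is `C[N:6]=[O:3]`, which bears O3 and N6. In the five-membered ring the ethyl group stands on C9, while C8 bears only a hydrogen. The bonds C8-N6 and C9-O3 form, so a bicyclic product results in which nitrogen and oxygen bridge the two diene ends. C8-C4 drops to a single bond, as does C1-C9, and as does N6-O3. C4-C1 rises to a double bond. The reacting atoms form a ring of six at the transition state, and its shape is endo.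

The forecaster reasoned that the nitrogen-oxygen double bond is weak and polar and should make this two-atom partner very reactive. It reasoned further that the ring keeps the diene ends in the arrangement needed for addition, so that the barrier should lie below that of an all-carbon cycloaddition of like substitution. On the lengths, the forecaster argued that the quaternary centre at C9 should form late, so that the carbon-oxygen contact would be the longer of the two at the saddle point. The nitrogen was expected to reach the unsubstituted end C8 sooner and more tightly. The forecaster assumed a strong release of energy and expected both new bonds to remain long, and it concluded that the saddle point would be early.

Now the geometry of the optimised saddle point, beginning at the unsubstituted end. The calculation places C8-N6 at 1.87 Å at the transition state. On this length, the forecast of 2.15 Å for C8-N6 is 0.28 Å longer than the calculated value. At the ethyl-bearing end the same structure has C9-O3 at 2.44 Å. The forecast of 2.35 Å for C9-O3 is 0.09 Å shorter than the calculated value and counts as a hit.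

The next question is how far the two bonds have come, and for that a convention is needed: by bond order is meant the Wiberg bond order in the IAO basis, by charge the IAO charge, at B3LYP-D3(BJ)/def2-SVP. In these terms C8-N6 has covered 52% of the way to its product bond order at the transition state, whereas C9-O3 has covered 17% of the way to its product bond order. For the pair, on average the two forming bonds stand at 35% of their change in bond order. As to the place of the saddle point on the path, the blind forecast that the transition state would be early holds: the transition state is early.

What remains is the height. The convention for the energies is as follows: barriers are counted from the separated molecules; unless something else is named they are given in electronic energy, in the gas phase, at ωB97M-V/def2-TZVP//B3LYP-D3(BJ)/def2-SVP. With the functional of the geometry itself the computation yields a barrier in electronic energy above the separated molecules at B3LYP-D3(BJ)/def2-SVP in the gas phase that comes to 2.3 kcal/mol. The single-point energies on that geometry give a barrier in electronic energy above the separated molecules at ωB97M-V/def2-TZVP//B3LYP-D3(BJ)/def2-SVP in the gas phase that comes to 11.0 kcal/mol. Concerning the height, the blind forecast of 11.0 kcal/mol for the barrier in electronic energy above the separated molecules at ωB97M-V/def2-TZVP//B3LYP-D3(BJ)/def2-SVP in the gas phase is exactly the calculated value and counts as a hit.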